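How high is the barrier of the step `C([C@H:1](NC(=O)C)CCCCNC(=O)C)(=O)O.O=C1c2c(cccc2)C([N:4]1[O:8])=O>>O=C(O)[C:1](NC(C)=O)CCCCNC(=O)C.[N:4]1(C(=O)c2ccccc2C1=O)[OH:8]`? Read left to right, the step is a hydrogen atom transfer to the phthalimide N-oxyl radical.

H1 is bonded to C1 in the substrate and to O8 in the product, so C1-H1 breaks and H1-O8 forms. Besides H1, C1 bears three groups: the nitrogen of an acetamide, a carboxylic acid group and a chain of four methylene groups that ends in another acetamide nitrogen. The phthalimide oxyl is built on a five-membered ring fused to a benzene ring. Its O8 is bonded to N4, and N4 stands between two carbonyl groups. In the drawn product C1 is a carbon radical that keeps all three groups.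

Three questions arise from these drawings. How far is C1-H1 stretched at the saddle point, and how close is H1 to O8 there? What becomes of N4-O8, a bond drawn single on both sides? And what does the step cost?

The substrate has C1-H1 at 1.10 Å at the path's start. The saddle point shows H1-O8 measuring 1.25 Å and C1-H1 at 1.31 Å. For comparison, the hydroxyl group has H1-O8 measuring 0.97 Å at the path's end. For N4-O8 the calculation shows N4-O8 at 1.25 Å at the path's reactant end, N4-O8 at 1.32 Å at the saddle point and N4-O8 at 1.36 Å at the product end.

Now the energies. For these, gas-phase electronic energy is meant, measured from the partners' complex. A neural network potential named OrbMol v2 supplied both energies and geometries. The potential approximates ωB97M-V/def2-TZVPD. A small network trained on related steps at the potential's target DFT level corrected each electronic energy. The hydrogen transfer has a barrier of 24.4 kcal/mol. What is the balance between the two sides? This step has an energy of reaction of 3.3 kcal/mol from one end of the path to the other, the products staying together as one complex. Just one starting conformer and arrangement of the partners was followed. Electronic energies contain no zero-point energy, while a hydrogen moves in this step. The drawing leaves out a hydrogen bond from a hydrogen on nitrogen that stays on its atom to a carbonyl oxygen (two bonds from N4), present at the saddle point and at the end.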